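Which bonds change in the step `C1CC([CH:3]=[CH2:10])C1.C[C:1](=[O:4])[O:5][OH:6]>>C1CC([C@H:3]2[CH2:10][O:6]2)C1.C[C:1]([OH:4])=[O:5]`, and how high is its barrier?

C10-O6, C3-O6 and H6-O4 must form, and O6-H6 and O6-O5 must break. C10-C3 drops to a single bond, C1-O4 drops to a single bond, and O5-C1 rises to a double bond. These last three links stay in place and change only their order.

The left side holds an alkene and a peroxy acid. The alkene carbons are C3 and C10: C10 is a methylene end, and C3 carries one hydrogen and the cyclobutyl ring. In the peroxy acid, C1 bears the methyl group and the doubly bonded O4, and it is joined through O5 to O6, which carries H6.

Take O6. It starts with two bonds, to O5 and H6, and ends with two bonds, to C3 and C10. So O6 is the atom that passes from the peroxy acid to the alkene, and C3, C10 and O6 close an oxirane ring. Each of the two carbons gives up its share of the double bond and gains a bond to O6.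

H6 stays within the acid fragment. It passes from O6 to O4, and these two oxygens are linked through O5 and C1. O4 and O5 then trade roles around C1: O4, the carbonyl oxygen on the left, ends as the hydroxyl oxygen on the right, and O5, part of the peroxide link on the left, ends as the carbonyl oxygen. C1 keeps four bonds on both sides, and the second product is acetic acid.

The methyl group and the four-membered carbon ring keep all their bonds. No atom bears a formal charge on either side as drawn. In the product, C3 carries four different groups: hydrogen, the cyclobutyl ring, C10 and O6. All of these changes belong to one step, with one transition state on the path from the complex of the two partners to the two products.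

Each number in a solvent rests on single points at the gas-phase geometries, in electronic energy at B3LYP-D3(BJ)/def2-SVP, and is set against the gas phase; the barrier is counted from the complex of the two partners; up to 0.5 kcal/mol counts as about the same. In the calculation, the oxygen transfer to the alkene has a barrier of 17.9 kcal/mol in the gas phase. For acetonitrile, the conductor-like model lowers the barrier by 2.6 kcal/mol; SMD lowers it by 1.6 kcal/mol. For toluene, the conductor-like model lowers the barrier by 1.3 kcal/mol; SMD lowers it by 0.8 kcal/mol. Of the two solvents in the conductor-like model, acetonitrile gives the lower barrier, by 1.3 kcal/mol. The charges are IAO charges. The named atoms as drawn are C3 and C10 of the alkene and C1, O4, O5, O6 and H6 of the peroxy acid: at them C10-O6, C3-O6 and H6-O4 form, O6-H6 and O6-O5 break, C10-C3 and C1-O4 drop to single bonds, and O5-C1 rises to a double bond. Signs aside, the named atoms bear about as much charge at the transition state as at the reactant end of the path. In every 100 steps computed alike whose named atoms bear about as much charge, signs aside, at the transition state, acetonitrile in the conductor-like model lowers the barrier in 54, raises it in 13 and leaves it about the same in 33: this step belongs to the 54 with the lower barrier; in SMD acetonitrile lowers this step's barrier.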